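Let us start with what is drawn on the board. The reactant is `C=[CH:4][O:7][CH:8](C)[O:1]C`. C8 carries a methyl group, a hydrogen and two oxygens. One of these, O7, carries a vinyl group through C4. The other, O1, carries a methyl group. The products are `C[CH:8]=[O:7]` and `C=[CH:4][O:1]C`. We read the bookkeeping straight off these drawings: C4-O1 forms, C4-O7 breaks, C8-O1 breaks, and C8-O7 rises to a double bond. The reacting atoms O1, C8, O7 and C4 close a ring of four atoms at the transition state.

What would one expect with the structures alone in hand? The forecaster reasoned that a lone pair on O7 could push toward C8 while the methoxy oxygen departs. It thought that the methyl group on C8 would help to carry the developing positive charge. It argued that C4 would accept O1 only once its bond to O7 had begun to weaken. From this the forecaster expected C8-O1 to change before C4-O1, and it expected the path to run in two stages through a single saddle. The forecaster judged the reaction to be close to thermoneutral, so it expected a central transition state. For the barrier, it reasoned that a four-centre shift should be costly but that the two oxygens on C8 should ease it.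

Now we walk along the path. Two conventions before we begin: bond orders are Wiberg bond orders in the IAO basis and charges are IAO charges, and barriers are counted from the minimum at the reactant end of the path; unless something else is named they are given in electronic energy, in the gas phase, at B3LYP-D3(BJ)/def2-SVP.

On the way up we look at the three bonds around the ring and ask where the atoms stand. In the calculation, 24% into the stretch of the path in which the bonds change, the electronic energy at B3LYP-D3(BJ)/def2-SVP in the gas phase stands at 45.6 kcal/mol above the minimum at the reactant end of the path; C4-O1 is 1.92 Å long (bond order 0.19), C4-O7 is 1.58 Å long (0.85), C8-O1 is 1.44 Å long (0.90).

Next we want the top of the path. The climb comes out as a barrier of 68.7 kcal/mol in electronic energy above the minimum at the reactant end of the path at B3LYP-D3(BJ)/def2-SVP in the gas phase. A single-point energy on the same geometry yields a barrier of 68.4 kcal/mol in electronic energy above the minimum at the reactant end of the path at ωB97M-V/def2-TZVP//B3LYP-D3(BJ)/def2-SVP in the gas phase. On the height, the blind forecast of 40.0 kcal/mol for the barrier in electronic energy above the minimum at the reactant end of the path at B3LYP-D3(BJ)/def2-SVP in the gas phase was 28.7 kcal/mol too low.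

Where on the path does this top sit? By the computed profile, the transition state comes at 49% of the stretch of the path in which the bonds change. The blind forecast that the transition state would be central holds: judged by how far the bond changes have come, the transition state is central.

Beyond the top we look at the same three bonds again, with our eyes on the two oxygens and on what each one is still attached to. On the product side, 76% into the stretch of the path in which the bonds change, the electronic energy at B3LYP-D3(BJ)/def2-SVP in the gas phase stands at 45.9 kcal/mol above the minimum at the reactant end of the path; C4-O1 is 1.45 Å long (bond order 0.92), C4-O7 is 2.12 Å long (0.08), C8-O1 is 1.83 Å long (0.27).

How do the two bonds at the vinyl carbon relate to one another? For this pair the bond orders say that along the path C4-O7 and C4-O1 change together. For the individual bonds we can mark the midpoints on the board: C4-O7 reaches half of its change at 44% of the stretch of the path in which the bonds change, and C4-O1 reaches half of its change at 45% of that stretch. For the acetal bond to the methoxy oxygen, C8-O1 reaches half of its change at 61% of that stretch.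

As to the sequence of departure and arrival of O1, the blind forecast that C8-O1 would change before C4-O1 along the path is one that the numbers lean against: they put C4-O1 ahead, though not by enough on every measure for a firm call.

That leaves the overall form of the path, and here the forecast that the path would run in two stages does not hold: the path runs in one stage.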